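Question: how does `C=CC=C=NC` close to the five-membered ring `C[N+]1=[C-]C=CC1`, how high is the climb, and where on the path does the transition state lie?

Start from what is drawn, `C[N:1]=[C:5]=[CH:8][CH:2]=[CH2:4]>>C[N+:1]1=[C-:5][CH:8]=[CH:2][CH2:4]1`. N1 carries a methyl group and is doubly bonded to C5. C5 is a cumulated carbon, doubly bonded on its other side to C8. C8 bears one hydrogen and is joined to C2, which is also a carbon with one hydrogen. C2 is doubly bonded to C4, a plain methylene end with no further group on it. In the product N1 and C4 are ring neighbours, N1 has a formal positive charge and C5 a formal negative one. The bond C4-N1 forms, and no bond breaks. C8-C5 drops to a single bond, C8-C2 rises to a double bond, and C2-C4 drops to a single bond. The reacting atoms make a ring of five at the transition state.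

What would one expect from these structures alone? The forecaster reasoned that the lone pair on N1 could swing toward C4 and that the conjugated chain would not need to twist, and that this should keep the cost below that of a forbidden closure. Against that, the forecaster argued that C4 would be a poor acceptor with nothing on it to help. It reasoned that the methyl group would do little for the growing positive charge, and that the charge-separated product should be costly. A high barrier was therefore expected. The forecaster thought that the product would lie above the reactant, so that the transition state should be late. The forecaster judged that nothing would need to happen in sequence, so the path should run in one stage.

Now the path itself, with two conventions set down. For the energies, what follows is electronic energy at B3LYP-D3(BJ)/def2-SVP in the gas phase wherever nothing else is named, with each barrier counted from the minimum at the reactant end of the path. For the bonding, charges are IAO charges and bond orders are Wiberg bond orders in the IAO basis.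

Look at the gap between the methylene end and the nitrogen near the start of the stretch: 3% into the stretch of the path in which the bonds change, the electronic energy at B3LYP-D3(BJ)/def2-SVP in the gas phase stands at 28.1 kcal/mol above the minimum at the reactant end of the path; C4-N1 is 2.53 Å long (bond order 0.09).

The next thing to ask is how high the top of the path stands. The calculation finds a barrier of 41.2 kcal/mol in electronic energy above the minimum at the reactant end of the path at B3LYP-D3(BJ)/def2-SVP in the gas phase. On the same geometries, the second level yields a barrier of 43.8 kcal/mol in electronic energy above the minimum at the reactant end of the path at ωB97M-V/def2-TZVP//B3LYP-D3(BJ)/def2-SVP in the gas phase. As to that height, the blind forecast of 35.0 kcal/mol for the barrier in electronic energy above the minimum at the reactant end of the path at B3LYP-D3(BJ)/def2-SVP in the gas phase was 6.2 kcal/mol too low.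

Where does the top lie within the stretch? The transition state comes at 46% of the stretch of the path in which the bonds change. The blind forecast that the transition state would be late does not hold: judged by how far the bond changes have come, the transition state is central.

Then look at the same pair of atoms close to the product end, where the ring is closing: 98% into the stretch of the path in which the bonds change, the electronic energy at B3LYP-D3(BJ)/def2-SVP in the gas phase stands at 18.6 kcal/mol above the minimum at the reactant end of the path; C4-N1 is 1.58 Å long (bond order 0.91).

Last, the course of the bond changes: the blind forecast that the path would run in one stage holds: along the path the bonds change in one stage.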